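`O[N:2]([N:7]=[O:9])[CH2:6][CH3:8]`

Look at C8-N7, C6-C8 and N2-N7 in `O[N:2]([N:7]=[O:9])[CH2:6][CH3:8]>>O[N:2]=[CH2:6].[O:9]=[N:7][CH3:8]`: which of these has to be made, and which have to be broken?

The bonds that change in this step: a carbon-nitrogen bond forms, a carbon-carbon bond breaks, a nitrogen-nitrogen bond breaks and a carbon-nitrogen single bond becomes a double bond; the members of its class, steps that start from one molecule, drawn from a public data set and recomputed here, share this pattern. In the steps of one class the same bonds change and the same ones share an atom; the members have at most 9 non-hydrogen atoms.

You start from one molecule and end with two, so what does the starting molecule look like? It is an open chain of six non-hydrogen atoms, and you read it from N2, which carries three groups: a hydroxyl group, the nitroso group made of N7 and O9, and the ethyl group made of the methylene carbon C6 and the methyl carbon C8. N7 has a single bond to N2 and a double bond to O9. C6 carries two hydrogens, and C8 carries three.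

Which bond forms? C8-N7 is the new bond, and it joins the methyl carbon to the nitroso nitrogen. Which bonds break? C6-C8 is lost from the ethyl group, and N2-N7 is lost between the two nitrogens. What becomes of the link between C6 and N2? C6-N2 rises to a double bond.

Where do you find the ring? At the saddle point N2, C6, C8 and N7 form a four-membered ring, and O9 lies outside it. Of the two products, one now has a methylene end doubly bonded to a nitrogen bearing hydroxyl, and the other has a methyl group on the nitroso nitrogen.

In this class one molecule passes through the saddle point; its barriers here are measured from the minimum at the reactant end of the path, at B3LYP-D3(BJ)/def2-SVP, on that level's own geometries and harmonic frequencies, the gas ideal at 1 atm, 298.15 K. To the electronic barrier are added the changes in zero-point energy and thermal enthalpy and the entropy term, which is minus the temperature times the change in entropy. In electronic energy the barrier is 79.9 kcal/mol, in free energy 76.4 kcal/mol: this step's correction comes to -3.5 kcal/mol. The entropy term alone comes to -0.3 kcal/mol: a single molecule keeps its translation and nearly all its rotation on the way to the saddle point. Over 55 counted steps of the class: a median correction of -2.7 kcal/mol, -4.3 kcal/mol to -1.0 kcal/mol for four in five; this step's correction lies inside that range. An estimate for a further step of the class: its electronic barrier with 2.7 kcal/mol taken off, give or take 1.7 kcal/mol; at least four counted steps in five bear that out. 79.9 kcal/mol less 2.7 kcal/mol leaves 77.2 kcal/mol; computed: 76.4 kcal/mol; the gap, 0.8 kcal/mol, lies inside the margin.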